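`CC[C:6]#[C:2]CC.Cl[B:9](Cl)[Cl:7]`

Each of the two alkyne carbons of `CC[C:6]#[C:2]CC`, C6 and C2, carries an ethyl group, and the boron atom B9 of `Cl[B:9](Cl)[Cl:7]` carries three chlorine atoms, among them Cl7. The reaction as drawn is `CC[C:6]#[C:2]CC.Cl[B:9](Cl)[Cl:7]>>CC/[C:6](=[C:2](\CC)[Cl:7])[B:9](Cl)Cl`. As drawn, from left to right, this step is a haloboration of an alkyne, boron and the halogen adding to one side over four centres. The reacting atoms are C6, C2, B9 and Cl7. Two bonds form, C6-B9 and C2-Cl7, and B9-Cl7 breaks. In the product, C6 bears boron and its ethyl group, while C2 bears Cl7 and its ethyl group. The other two chlorine atoms remain on B9, and the carbon-carbon triple bond of the alkyne is drawn as a double bond.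

The saddle point of this step and the minima on both sides were optimised at B3LYP-D3(BJ)/def2-SVP in gas phase. The levels B3LYP-D3(BJ)/def2-TZVP and ωB97X-D/def2-TZVP are single points on those structures, taken in that order here. What does the barrier come to at each level, and how far apart do the numbers lie? Barriers are counted from the separated molecules; unless something else is named they are given in electronic energy, in the gas phase, at B3LYP-D3(BJ)/def2-SVP. The level of the optimisation yields a barrier in electronic energy above the separated molecules at B3LYP-D3(BJ)/def2-SVP in the gas phase that comes to 4.7 kcal/mol. The first single point gives a barrier in electronic energy above the separated molecules at B3LYP-D3(BJ)/def2-TZVP//B3LYP-D3(BJ)/def2-SVP in the gas phase that comes to 8.8 kcal/mol. The second single point delivers a barrier in electronic energy above the separated molecules at ωB97X-D/def2-TZVP//B3LYP-D3(BJ)/def2-SVP in the gas phase that comes to 11.0 kcal/mol.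

What does the step as a whole come to, from the two starting molecules to the chloroalkenyl boron product? The level of the optimisation has a reaction energy in electronic energy between the separate, relaxed molecules of the two sides at B3LYP-D3(BJ)/def2-SVP in the gas phase that comes to -17.3 kcal/mol. The first single point brings a reaction energy in electronic energy between the separate, relaxed molecules of the two sides at B3LYP-D3(BJ)/def2-TZVP//B3LYP-D3(BJ)/def2-SVP in the gas phase that comes to -14.0 kcal/mol. The second single point returns a reaction energy in electronic energy between the separate, relaxed molecules of the two sides at ωB97X-D/def2-TZVP//B3LYP-D3(BJ)/def2-SVP in the gas phase that comes to -14.1 kcal/mol.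

How large is the gap between each single-point barrier and the barrier at the level of the optimisation? For the first single point, in electronic energy in the gas phase, the change from B3LYP-D3(BJ)/def2-SVP to B3LYP-D3(BJ)/def2-TZVP//B3LYP-D3(BJ)/def2-SVP raises the barrier, counted from the separated molecules, by 4.1 kcal/mol. For the second single point, in electronic energy in the gas phase, the change from B3LYP-D3(BJ)/def2-SVP to ωB97X-D/def2-TZVP//B3LYP-D3(BJ)/def2-SVP raises the barrier, counted from the separated molecules, by 6.3 kcal/mol.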